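`Cl[C:5]#[N+:8][O-:4].COC(=O)C1=CC(=O)[CH:3]=[CH:7]C1=O`

Chlorine sits on C5, and a ring carbonyl carbon stands next to each of C3 and C7, in the step `Cl[C:5]#[N+:8][O-:4].COC(=O)C1=CC(=O)[CH:3]=[CH:7]C1=O>>COC(=O)C1=CC(=O)[C@H:3]2[C:5](Cl)=[N:8][O:4][C@H:7]2C1=O`. The step drawn here, read from left to right, is a 1,3-dipolar cycloaddition of a nitrile oxide to an alkene. The nitrile oxide `[O-:4][N+:8]#[C:5]Cl` has four atoms: chlorine on C5, C5 joined by a triple bond to N8, and N8 joined to O4. N8 carries the formal positive charge and O4 the formal negative one. The alkene `COC(=O)C1=CC(=O)[CH:3]=[CH:7]C1=O` is a benzoquinone: a six-membered carbon ring with two ketone carbonyl groups para to each other and two ring double bonds. One of these double bonds joins C3 and C7, and each of these two atoms bears one hydrogen and no other substituent. The second ring double bond carries a methyl ester group on one of its carbons. That ester-bearing carbon is bonded to the carbonyl carbon attached to C7, whereas the carbonyl carbon attached to C3 is bonded to the ring carbon that bears hydrogen. Two bonds form between the molecules: C5-C3 joins the nitrile oxide carbon to one alkene carbon, and O4-C7 joins the oxygen to the other. The bond C3-C7 drops to a single bond, and the triple bond C5-N8 becomes a double bond. The ester-bearing double bond and both ring carbonyl groups stay as drawn. The product `COC(=O)C1=CC(=O)[C@H:3]2[C:5](Cl)=[N:8][O:4][C@H:7]2C1=O` holds a new five-membered ring of C3, C5, N8, O4 and C7, fused to the six-membered ring along C3-C7. In it C5 bears chlorine and a double bond to N8, C3 and C7 each keep one hydrogen, and N8 and O4 carry no formal charge. Counted from the complex of the two partners: electronic energies, gas phase, geometries from B3LYP-D3(BJ)/def2-SVP throughout. The two molecules first bind to a complex that lies 8.2 kcal/mol below them at B3LYP-D3(BJ)/def2-SVP; from the separated molecules the saddle point stands at 0.6 kcal/mol: the barriers here count from the complex, where the climb starts. Keep basis-set superposition in mind: with a double-zeta basis, partners that sit close use each other's basis functions, so the complex and the saddle point both come out a few kcal/mol too low relative to the separated molecules. Between B3LYP-D3(BJ)/def2-SVP and B3LYP-D3(BJ)/def2-TZVP this step's barrier moves by +0.5 kcal/mol: from 8.8 kcal/mol to 9.3 kcal/mol. The 1,474 steps of its class computed alike show +0.7 kcal/mol in the median for that change, eight of ten between +0.1 kcal/mol and +1.2 kcal/mol: this step lies inside that span. A next step of this class computed alike: its barrier at B3LYP-D3(BJ)/def2-SVP plus the class's median, give or take 0.6 kcal/mol, is what to expect at B3LYP-D3(BJ)/def2-TZVP: it held in eight of ten or more of these steps. On this step itself 8.8 kcal/mol with the median added gives 9.5 kcal/mol, 0.2 kcal/mol from the 9.3 kcal/mol at B3LYP-D3(BJ)/def2-TZVP: within that allowance; taken as it is, the barrier at B3LYP-D3(BJ)/def2-SVP misses that at B3LYP-D3(BJ)/def2-TZVP by 0.5 kcal/mol; this step is itself among the 1,474 steps counted.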